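Which bonds have to be made here, and which have to go? You can read them off the drawing: `Cl[c:2]1o[cH:7][cH:4][cH:9]1.CN(C)C(=O)[CH:1]=[CH2:5]>>CN(C)C(=O)[C@H:1]1[C@H:7]2O[C@:2](Cl)([CH:9]=[CH:4]2)[CH2:5]1`. The step drawn here, read from left to right, is a Diels-Alder reaction.

Start with the left side. One molecule is a chlorofuran, a five-membered ring of four carbons and one oxygen, with a chlorine on a carbon next to that oxygen. In the labels, C2 carries the chlorine, and C7, the other carbon bonded to the ring oxygen, carries a hydrogen. The second molecule is dimethylacrylamide: C5 is its methylene end, and C1 bears the dimethylamide group. What is new on the right? You find two new bonds, C2-C5 and C7-C1. What is gone? C2-C9, C4-C7 and C5-C1 each drops to a single bond, and C9-C4 rises to a double bond. And what is the product? It is a bicyclic molecule: a six-membered ring of carbons, spanned by the oxygen as a one-atom bridge. That oxygen links C2 and C7. C2 bears chlorine, oxygen, C9 and C5, and C7 bears hydrogen, oxygen, C4 and C1. C5 stands as a methylene link between C2 and C1.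

A reaction energy is the difference between the separate, relaxed molecules of the two sides; the two levels differ in how the energy is computed, not in the structures: the geometries are those of B3LYP-D3(BJ)/def2-SVP; the comparison is of electronic energies in the gas phase. At B3LYP/def2-SVP this step's reaction energy is -4.3 kcal/mol; at B3LYP-D3(BJ)/def2-SVP it is -13.2 kcal/mol, a shift of -8.9 kcal/mol. Among the 4,069 steps counted for this class, the same change of level shifts the reaction energy by -9.3 kcal/mol in the median, by -11.3 kcal/mol to -7.7 kcal/mol in eight of ten; among those counted, this step lies inside that span. With a further step of this class in hand, the class's rule gives that step's reaction energy at B3LYP-D3(BJ)/def2-SVP as the one at B3LYP/def2-SVP less 9.3 kcal/mol, allowing 2.0 kcal/mol (how far that span reaches from its median); the margin tells how well the one level can stand in for the other in this class, not how accurate either is. For this step the rule yields -4.3 kcal/mol less 9.3 kcal/mol, that is -13.6 kcal/mol, where B3LYP-D3(BJ)/def2-SVP gives -13.2 kcal/mol; the two values lie 0.4 kcal/mol apart, inside the margin.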